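On seeing the structures, the forecaster thought of a molecule of dihydrogen being pulled apart between two oppositely charged centres. You can follow that from the drawing alone. Partner A is `[NH-:3][O:2][CH:5]=[NH2+:9]`, which bears O2, N3, C5 and N9, and partner B is `[H][H]`, which bears Ha and Hb. In partner A the nitrogen N3 carries a formal negative charge and is bonded to O2. O2 is bonded to C5, and C5 is drawn with a double bond to N9, which carries the formal positive charge. The whole change reads `[NH-:3][O:2][CH:5]=[NH2+:9].[H][H]>>[NH2:3][O:2][CH2:5][NH2:9]`.

Which bonds must change? N3-Hb forms, C5-Ha forms and Hb-Ha breaks. The product `NCON` is drawn with no formal charges. The reacting atoms close a ring of five atoms at the transition state.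

How did the reasoning go from there? The forecaster reasoned that N3 would take Hb as a proton, while C5 was expected to accept Ha as a hydride. The forecaster argued that the two charged centres and the neutral product should keep the barrier from being high. It reasoned that Hb-Ha would still have to be stretched before the new bonds could pay anything back, so it expected a barrier of middling height. For the geometry, the forecaster pictured Hb-Ha as elongated yet still intact at the saddle point. It thought that C5-Ha would still be long there, only partly made. From these two guesses the forecaster concluded that the transition state should lie midway between the two ends of the path.

Now to the calculation, geometry first. It finds that the path runs in one stage. At the saddle point it gives 1.48 Å for N3-Hb and 1.83 Å for C5-Ha and 0.95 Å for Hb-Ha at the transition state. For reference, the calculation places Hb-Ha at 0.77 Å at the reactant end of the path, and it places C5-Ha at 1.11 Å at the product end of the path.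

How far have the bonds come? A word on terms: by bond order is meant the Wiberg bond order in the IAO basis, by charge the IAO charge, at B3LYP-D3(BJ)/def2-SVP. On that scale the calculation finds that the three forming and breaking bonds have made 37% of their change in bond order on average at the transition state.

And how high is the climb? You need the convention before the number: barriers are counted from the complex of the two partners; unless something else is named they are given in electronic energy, in the gas phase, at ωB97M-V/def2-TZVP//B3LYP-D3(BJ)/def2-SVP. The calculation gives a 17.5 kcal/mol barrier in electronic energy above the complex of the two partners at ωB97M-V/def2-TZVP//B3LYP-D3(BJ)/def2-SVP in the gas phase. At the other end of the path it gives a reaction energy of -52.0 kcal/mol in electronic energy between the minima at the two ends of the path at ωB97M-V/def2-TZVP//B3LYP-D3(BJ)/def2-SVP in the gas phase.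

Now take the guesses one at a time. On the bond within partner B: the blind forecast of 0.95 Å for Hb-Ha at the transition state came out exactly right, which counts as a hit. On the new bond to carbon: the forecast of 1.55 Å for C5-Ha came out 0.28 Å too short. On the place of the saddle point along the path: the blind forecast that the transition state would be central does not hold: the saddle point is early. On the height of the climb: the blind forecast of 22.0 kcal/mol for the barrier in electronic energy above the complex of the two partners at ωB97M-V/def2-TZVP//B3LYP-D3(BJ)/def2-SVP in the gas phase came out 4.5 kcal/mol too high.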